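The question is which bonds change in the step below and what barrier belongs to it.

The step as drawn is `CC(=O)N(C)[CH2:4][CH2:3][O:2][CH:1]=[O:5]>>CC(=O)N(C)[CH:4]=[CH2:3].[O:2]=[CH:1][OH:5]`.

The step drawn here, read from left to right, is an ester pyrolysis (syn elimination of an acid from a carboxylic or carbonic ester).

The reactant is a single open chain with no ring as drawn, and two carbons link an amide nitrogen to a formate ester oxygen. C3 is a methylene carbon and carries the ester oxygen O2. O2 is joined to C1, the formyl carbon, which bears one hydrogen and the carbonyl oxygen O5. C4, the other methylene carbon, is bonded to C3 and to the amide nitrogen. That nitrogen also carries a methyl group and an acetyl group, and the bonds of these two groups stay as drawn on both sides of the arrow. C4 bears two hydrogens, and one of them is H4, the hydrogen that changes its partner. C3 keeps both of its hydrogens, and C1 keeps its own.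

Six atoms react: H4, C4, C3, O2, C1 and O5. At the saddle point these reacting atoms form a ring of six atoms. Two bonds break: H4-C4 and C3-O2. One bond forms: H4-O5. C4-C3 rises to a double bond. On the formate end, O2-C1 rises to a double bond and C1-O5 drops to a single bond.

One molecule gives two. The first product is the vinyl amide, in which the nitrogen stands on C4 and C3 is a terminal methylene. The second is formic acid, in which O2 is the carbonyl oxygen and O5 bears the former H4.

Counted from the reactant at its lowest located minimum; in this class one molecule passes through the saddle point; all at B3LYP-D3(BJ)/def2-SVP in the gas phase, the geometries and harmonic frequencies too.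

Added here is the change in zero-point energy, the energy that a molecule's vibrations keep even at absolute zero.

In electronic energy 53.0 kcal/mol, with zero-point energy 47.7 kcal/mol: this reaction's correction comes to -5.3 kcal/mol.

Four in five of 208 counted reactions of the class show a correction from -5.1 kcal/mol to -4.2 kcal/mol, median -4.7 kcal/mol.

A margin of 0.5 kcal/mol around the electronic barrier less 4.7 kcal/mol took in at least four in five of these reactions: keep it for a further reaction.

Here: 53.0 kcal/mol less 4.7 kcal/mol leaves 48.3 kcal/mol, against 47.7 kcal/mol computed: 0.6 kcal/mol apart, outside the margin.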